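`C[C@H:5]1[C:4](=O)[CH:9]=[C:1]1Cl>>C/[CH:5]=[C:1](\Cl)[CH:9]=[C:4]=O`

`C[C@@H:5]1[C:4](=O)[CH:9]=[C:1]1c1cccnc1>>C/[CH:5]=[C:1](\c1cccnc1)[CH:9]=[C:4]=O`

The two reactions shown share their class: either one, taken from left to right as drawn, is an electrocyclic ring opening of a cyclobutenone to a vinylketene.

One group is swapped between the two structures: the chloro member carries a chlorine atom where the 3-pyridyl member carries a 3-pyridyl group. On the left-hand side of each reaction stands a four-membered carbon ring with a ketone, one ring double bond and a methyl group on a ring carbon. On the right-hand side of each stands an open chain, with a ketene at one end and the methyl group at the other.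

Read the two sides against each other, and both members change in the same way. C4-C5 breaks, and that opens the ring. C1-C5 rises to a double bond, and so does C4-C9, while C9-C1 drops to a single bond. On the right-hand side C4 carries two double bonds, one to C9 and one to its oxygen. The right-hand side joins no pair of atoms that stood apart on the left-hand side.

The swapped group stands on C1 on both sides of each reaction. C1 is an end of both C1-C5 and C9-C1, so the group is attached directly to an atom whose bonds change. C1 is bonded to C5, so the group stands one atom away from the broken C4-C5 bond.

Lower means more negative or less positive, and a lower member is named only where the two differ by more than 1.0 kcal/mol; only the level changes; the reaction energies stay electronic and in the gas phase; either member's reaction energy is a difference between the reactant and the product, each at its lowest located minimum: right-hand side less left-hand side; the structures of reactants and products were optimised once, at B3LYP-D3(BJ)/def2-SVP, and both levels use them.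

At B3LYP-D3(BJ)/def2-SVP the chloro member shows a reaction energy of -4.3 kcal/mol, the 3-pyridyl member one of 0.2 kcal/mol: a difference of 4.5 kcal/mol, and the chloro member lies lower.

At B3LYP-D3(BJ)/def2-TZVP the reaction energy of the chloro member is -5.8 kcal/mol and that of the 3-pyridyl member -1.9 kcal/mol, so that the chloro member lies 3.9 kcal/mol lower.

Subtracting the chloro member's reaction energy from the 3-pyridyl member's gives the energy of a formal exchange: the 3-pyridyl member's reaction forwards, the chloro member's backwards.

Between B3LYP-D3(BJ)/def2-SVP and B3LYP-D3(BJ)/def2-TZVP the shifts in reaction energy are -1.5 kcal/mol for the chloro member, -2.1 kcal/mol for the 3-pyridyl member; the difference between the two changes by 0.6 kcal/mol, from +4.5 kcal/mol to +3.9 kcal/mol.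

Within the class (350 counted pairs from 307 reactions), signs aside, the median is 1.9 kcal/mol for a reaction energy's shift and 0.7 kcal/mol for a difference's change, and 1.4 kcal/mol bounds the change in eight pairs out of ten; a lower member can be named at B3LYP-D3(BJ)/def2-SVP in 259 pairs: at B3LYP-D3(BJ)/def2-TZVP the same member is lower in 220, the other in none, and the call is too close in 39; this pair is part of that count.

For a pair of the class that was not counted, the difference at B3LYP-D3(BJ)/def2-SVP serves as the estimate at B3LYP-D3(BJ)/def2-TZVP, to within 1.4 kcal/mol eight times out of ten; the ranking is kept in 220 of 259 ranked pairs; for a single reaction energy the median shift is 1.9 kcal/mol, two times the difference's 0.7 kcal/mol or more; the accuracy of either level is not what these counts test.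

For this pair the rule is off by 0.6 kcal/mol, a miss within the 1.4 kcal/mol that covers eight pairs in ten; the chloro member stays the lower member, at B3LYP-D3(BJ)/def2-SVP and at B3LYP-D3(BJ)/def2-TZVP.

How often such an estimate holds was counted on some computed cases of the class; for further cases it may hold less often.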